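Before any number is trusted, which bonds have to change? In `C=[C:6]([C:2](C)=O)/[C:7](O)=[CH:1]\O` the acetyl carbon C2 is bonded to C6. In `C=[C:6]=[C:7](O)[CH:1](O)[C:2](C)=O` it is bonded to C1. C2-C1 forms and C2-C6 breaks, so the acetyl group passes from one end of the C6, C7, C1 chain to the other. As drawn, C7-C6 rises to a double bond, which leaves C6 as the middle carbon of an allene, and C7-C1 drops to a single bond, which leaves C1 with four single bonds. The whole change is `C=[C:6]([C:2](C)=O)/[C:7](O)=[CH:1]\O>>C=[C:6]=[C:7](O)[CH:1](O)[C:2](C)=O`. At the saddle point the reacting atoms C1, C2, C6 and C7 form a ring of four atoms.

What has to be known before a barrier can be quoted? The level at which the structures were found, and the point from which the climb is counted. The saddle point and the minima on both sides were optimised at B3LYP-D3(BJ)/def2-SVP; the other levels are single points on those structures. As for the convention, what follows is electronic energy at B3LYP-D3(BJ)/def2-SVP in the gas phase wherever nothing else is named, with each barrier counted from the minimum at the reactant end of the path.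

How much of the barrier belongs to the choice of level? What happens to it on going to M06-2X/def2-TZVP, and what on going to ωB97M-V/def2-TZVP? These questions are taken one level at a time.

For the first of the two, in electronic energy in the gas phase, the change from B3LYP-D3(BJ)/def2-SVP to M06-2X/def2-TZVP//B3LYP-D3(BJ)/def2-SVP moves the barrier, counted from the minimum at the reactant end of the path, by 0.7 kcal/mol, which counts as about the same.

For the second, in electronic energy in the gas phase, the change from B3LYP-D3(BJ)/def2-SVP to ωB97M-V/def2-TZVP//B3LYP-D3(BJ)/def2-SVP lowers the barrier, counted from the minimum at the reactant end of the path, by 2.4 kcal/mol.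

And how high is the climb itself at each of the three levels? Taken in the same order, on the geometries optimised at B3LYP-D3(BJ)/def2-SVP, the saddle point's and those of the minima on both sides, the barrier in electronic energy above the minimum at the reactant end of the path in the gas phase comes to 68.5 kcal/mol at B3LYP-D3(BJ)/def2-SVP, 67.8 kcal/mol at M06-2X/def2-TZVP and 66.0 kcal/mol at ωB97M-V/def2-TZVP.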